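Two bonds have to be made in `c1ccc([CH:6]=[N+:5]=[N-:2])cc1.FC(F)C[C:8]#[CH:1]>>FC(F)C[C:8]1=[CH:1][C@H:6](c2ccccc2)[N:5]=[N:2]1`: C6-C1 and N2-C8. No bond is broken outright in the drawing. C6-N5 drops to a single bond, and the triple bond C1-C8 becomes a double bond. Both ends of the diazo partner `[N-:2]=[N+:5]=[CH:6]c1ccccc1` are used: C6 bonds to C1, and N2 bonds to C8. The product `FC(F)CC1=C[C@H](c2ccccc2)N=N1` carries a ring of five atoms.

The drawn reaction has a difluoromethyl group in the alkyne `[CH:1]#[C:8]CC(F)F`. The comparison partner is `[CH:1]#[C:8]COC(F)(F)F`, with a trifluoromethoxy group in that place and every other atom unchanged, the diazo partner included. In both alkynes the group hangs on the methylene carbon attached to C8. It stands on no atom that gains a bond, but on an atom next to one: the methylene carbon lies between it and C8, and C1 lies one bond beyond C8.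

What does a change at this distance do to the height of the barrier? Does it reach the transition state itself, at N2-C8, at C6-C1, or at neither? And what becomes of the energy of the whole step?

Energies enter the argument here: unless the sentence names something else, read every energy as electronic energy at ωB97M-V/def2-TZVP on geometries from B3LYP-D3(BJ)/def2-SVP in the gas phase and every barrier as measured from the separated molecules. Between the two alkynes, from the trifluoromethoxy member to the difluoromethyl member the barrier in electronic energy above the separated molecules at ωB97M-V/def2-TZVP//B3LYP-D3(BJ)/def2-SVP in the gas phase goes up by 2.7 kcal/mol, from 12.9 kcal/mol to 15.6 kcal/mol.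

Each member passes through a transition state in which the reacting atoms form a ring of five atoms. Of the two forming bonds, N2-C8 is the one that reaches the carbon beside the substituted methylene. How long is it in each member, and how much of its change in bond order has it made? Then comes C6-C1, joining the other alkyne carbon to the diazo carbon: does its length differ between the members? And how evenly do the two bonds share the change? For these questions, the bond orders are of Wiberg's kind, in the IAO basis, at B3LYP-D3(BJ)/def2-SVP. In the calculation, the transition state is early in both members. Set side by side at that point, the two members are about the same in the C6-C1 distance, the N2-C8 distance, the mean share of their change in bond order that the two forming bonds have made and the synchronicity, all at the transition state.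

The path ends at the product ring. With the difluoromethyl group, the computed step ends with a reaction energy of -54.5 kcal/mol in electronic energy between the separate, relaxed molecules of the two sides at ωB97M-V/def2-TZVP//B3LYP-D3(BJ)/def2-SVP in the gas phase for the difluoromethyl member. With the trifluoromethoxy group in place, the computed step ends with a reaction energy of -55.5 kcal/mol in electronic energy between the separate, relaxed molecules of the two sides at ωB97M-V/def2-TZVP//B3LYP-D3(BJ)/def2-SVP in the gas phase for the trifluoromethoxy member.

One further pair of barriers belongs to the level of the optimised structures: the barrier in electronic energy above the separated molecules at B3LYP-D3(BJ)/def2-SVP in the gas phase for the difluoromethyl member, 11.7 kcal/mol, is higher than that for the trifluoromethoxy member, 9.6 kcal/mol.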